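Which bonds have to be made and broken in `FC(F)C[C:4](CC(F)F)=[O+:5][O-:9].C[OH:6]>>C[O:6][C:4](CC(F)F)(CC(F)F)[O:5][OH:9]`? The step drawn here, read from left to right, is an addition of the O-H bond of a single water or alcohol molecule across a carbonyl oxide, computed in the gas phase. You make C4-O6 and O9-H6, and you break O6-H6. C4-O5 drops to a single bond. What are you starting from? On the left stands the carbonyl oxide `[O-:9][O+:5]=[C:4](CC(F)F)CC(F)F`, a chain of three atoms in which C4 is doubly bonded to O5, O5 carries a formal positive charge and O9, at the end of the chain, a formal negative charge. What else sits on C4? You find two difluoroethyl groups, each joined through its methylene end and each ending in a carbon with two fluorine atoms. Beside it stands methanol, `C[OH:6]`, with O6 bonded to its methyl carbon and to H6. And what do you have on the right? The product `C[O:6][C:4](CC(F)F)(CC(F)F)[O:5][OH:9]` is one neutral molecule with no formal charges. C4 carries four single bonds: to O6, which bears the methyl group, to O5, and to the two methylene carbons. O5 is linked to O9, and O9 ends the chain with the former H6. Electronic energies in the gas phase are used throughout; reaction energies are differences between the separate, relaxed molecules of the two sides; the geometries come from B3LYP-D3(BJ)/def2-SVP and stay the same at both levels. For this step the calculation gives a reaction energy of -47.5 kcal/mol at M06-2X/def2-TZVP and of -45.7 kcal/mol at ωB97M-V/def2-TZVP, a shift of +1.8 kcal/mol. Among the 95 steps counted for this class, the shift has a median of +1.6 kcal/mol, eight of ten from +0.5 kcal/mol to +2.2 kcal/mol; this step, one of those counted, lies inside that span. With a further step of this class in hand, add 1.6 kcal/mol to its reaction energy at M06-2X/def2-TZVP to estimate the one at ωB97M-V/def2-TZVP, give or take 1.1 kcal/mol, that span's farthest reach from its median; what the margin covers is the shift's spread among the counted steps, not the error of either level. Applied to this step, the rule turns -47.5 kcal/mol into -45.9 kcal/mol (plus 1.6 kcal/mol), where ωB97M-V/def2-TZVP gives -45.7 kcal/mol, a gap of 0.2 kcal/mol, inside the margin.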